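On the pyrone `O=c1o[c:5](-c2ccccc2)[cH:7][cH:6][cH:3]1`, a phenyl group sits on C5 beside the ring oxygen, while C3 carries a hydrogen and stands next to the carbonyl carbon. The alkyne `Cl[C:2]#[CH:1]` has a chlorine atom on C2 and a hydrogen on C1. The reaction as drawn is `O=c1o[c:5](-c2ccccc2)[cH:7][cH:6][cH:3]1.Cl[C:2]#[CH:1]>>O=C1O[C@@:5]2(c3ccccc3)[CH:7]=[CH:6][C@@H:3]1[C:2](Cl)=[CH:1]2`. The step drawn here, read from left to right, is a Diels-Alder reaction of a 2-pyrone with an alkyne. The pyrone is a six-membered ring of five carbons and one oxygen, a cyclic ester with its carbonyl carbon inside the ring. The product `O=C1O[C@@:5]2(c3ccccc3)[CH:7]=[CH:6][C@@H:3]1[C:2](Cl)=[CH:1]2` is a bicyclic lactone that holds every atom of both reactants. Three bridges of two atoms each span its two bridgehead carbons: the ester link of ring oxygen and carbonyl carbon, and two carbon-carbon double bonds. Two bonds form and none breaks. C3-C2 joins the ring carbon beside the carbonyl group to the chlorine-bearing alkyne carbon, and C5-C1 joins the phenyl-bearing ring carbon to the hydrogen-bearing alkyne carbon. With the pyrone written with double bonds at C3-C6 and C7-C5, each of these drops to a single bond, and C6-C7 rises to a double bond. C2-C1, a triple bond in the alkyne, is a double bond in the product. At the bridgeheads, C5 carries the phenyl group, the ring oxygen, C7 and C1, and C3 carries a hydrogen, the carbonyl carbon, C6 and C2. Both are drawn as stereocentres. The two levels differ in how the energy is computed, not in the structures: the geometries are those of B3LYP-D3(BJ)/def2-SVP; all energies are electronic energies in the gas phase; a reaction energy is the difference between the separate, relaxed molecules of the two sides. From B3LYP-D3(BJ)/def2-SVP to ωB97M-V/def2-TZVP this step's reaction energy goes from -37.5 kcal/mol to -42.3 kcal/mol: the reaction energy shifts by -4.8 kcal/mol. For this class (389 counted steps), the same change of level shifts the reaction energy by -2.1 kcal/mol in the median, by -3.2 kcal/mol to -1.2 kcal/mol in eight of ten; this step is among those counted and lies under that span. With a further step of this class in hand, the reaction energy at ωB97M-V/def2-TZVP is estimated as the one at B3LYP-D3(BJ)/def2-SVP less 2.1 kcal/mol, allowing 1.1 kcal/mol, that span's farthest reach from its median; the margin tells how well the one level can stand in for the other in this class, not how accurate either is. Worked on this step, -37.5 kcal/mol less 2.1 kcal/mol makes -39.6 kcal/mol; the value computed at ωB97M-V/def2-TZVP is -42.3 kcal/mol, 2.7 kcal/mol away, outside the margin.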